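In `CC(C)(C)O[C@@:9]1([F:1])C([N+](=O)[O-])=CC=C(F)[CH-:4]1>>CC(C)(C)O[c:9]1c([N+](=O)[O-])ccc(F)[cH:4]1.[F-:1]` the forecaster pictured a ring anion on the point of collapse. Read the drawing as it stands. C9 bears the tert-butoxy oxygen and F1, and it is bonded to C4 and to the ring carbon that holds the nitro group. C4 carries the formal negative charge. On the right of the arrow the six-membered ring is drawn aromatic, the tert-butoxy and nitro groups are still on it, and fluoride stands alone. C9-F1 breaks in the drawing, and no new bond is drawn.

As drawn, from left to right, this step is an elimination step of a nucleophilic aromatic substitution (the halide leaves the sigma complex).

The forecaster reasoned that restoring the ring would supply a strong push. It argued that the nitro group and the ring fluorine should hold the charge in the ring and make handing it over to fluorine costly. The forecaster expected fluoride to leave reluctantly from a strong and short bond to carbon. The polar medium should still ease the way for a compact fluoride ion. From that balance the forecaster guessed a height for the barrier. For the geometry it reasoned that a strong push and a stiff bond to a hard leaving group would pull in opposite directions. The forecaster guessed a length for the stretched bond to fluorine. The transition state should be central, neither very early nor very late.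

Now the optimised path. Its saddle point has a single imaginary frequency of 327i cm-1. The bond that breaks starts with C9-F1 measuring 1.47 Å at the reactant end of the path and reaches C9-F1 measuring 1.75 Å at the transition state. The forecast of 1.85 Å for C9-F1 proved 0.10 Å too long, which counts as a hit.

Next come the electrons on the atoms involved. Charges are IAO charges and bond orders are Wiberg bond orders in the IAO basis, at B3LYP-D3(BJ)/ma-def2-SVP (with p functions on hydrogen). The departing atom has a charge of -0.41 e on F1 at the reactant end of the path, then a charge of -0.61 e on F1 at the transition state. The ring atom that holds it has a charge of 0.45 e on C9 at the reactant end of the path, then a charge of 0.40 e on C9 at the transition state.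

Two bond orders describe the saddle point: a C9-F1 bond order of 0.42 and a C9-C4 bond order of 1.13. C9-F1 has made 42% of its change in bond order. How far along the path does this structure stand? The blind forecast that the transition state would be central holds: this is a central transition state.

Energies come next; unless the sentence names something else, read every energy as electronic energy at ωB97M-V/def2-TZVP on geometries from B3LYP-D3(BJ)/ma-def2-SVP (with p functions on hydrogen) in a conductor-like polarizable continuum model of dimethyl sulfoxide and every barrier as measured from the reactant at its lowest located minimum; the geometries were optimised in that medium too. For the finished step, with the neutral ring and the fluoride ion on the product side, the calculation has a reaction energy that comes to -3.7 kcal/mol between the separate, relaxed molecules of the two sides, in electronic energy at ωB97M-V/def2-TZVP//B3LYP-D3(BJ)/ma-def2-SVP (with p functions on hydrogen) in a conductor-like polarizable continuum model of dimethyl sulfoxide.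

What does the surrounding medium do to the climb? Going from the gas phase to a conductor-like polarizable continuum model of dichloromethane at B3LYP-D3(BJ)/ma-def2-SVP (with p functions on hydrogen), both on the geometries optimised in a conductor-like polarizable continuum model of dimethyl sulfoxide, in electronic energy, lowers the barrier, counted from the reactant at its lowest located minimum, by 1.6 kcal/mol. Likewise, going from the gas phase to a conductor-like polarizable continuum model of dimethyl sulfoxide at B3LYP-D3(BJ)/ma-def2-SVP (with p functions on hydrogen), both on the geometries optimised in a conductor-like polarizable continuum model of dimethyl sulfoxide, in electronic energy, lowers the barrier, counted from the reactant at its lowest located minimum, by 1.7 kcal/mol. The third medium gives the same kind of entry: going from the gas phase to a conductor-like polarizable continuum model of water at B3LYP-D3(BJ)/ma-def2-SVP (with p functions on hydrogen), both on the geometries optimised in a conductor-like polarizable continuum model of dimethyl sulfoxide, in electronic energy, lowers the barrier, counted from the reactant at its lowest located minimum, by 1.8 kcal/mol.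

Now the height of the climb itself. With the saddle point and the minima on both sides kept as optimised at B3LYP-D3(BJ)/ma-def2-SVP (with p functions on hydrogen), the barrier in electronic energy above the reactant at its lowest located minimum in a conductor-like polarizable continuum model of dimethyl sulfoxide comes to 1.8 kcal/mol at B3LYP-D3(BJ)/ma-def2-SVP (with p functions on hydrogen), 6.1 kcal/mol at M06-2X/def2-TZVP, 4.2 kcal/mol at PBE0-D3(BJ)/def2-TZVP, 3.8 kcal/mol at ωB97X-D/def2-TZVP and 4.3 kcal/mol at ωB97M-V/def2-TZVP. The blind forecast of 8.0 kcal/mol for the barrier in electronic energy above the reactant at its lowest located minimum at ωB97M-V/def2-TZVP//B3LYP-D3(BJ)/ma-def2-SVP (with p functions on hydrogen) in a conductor-like polarizable continuum model of dimethyl sulfoxide proved 3.7 kcal/mol too high.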